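Rings first, and how they join. Molecule A, `[c:8]1([cH:1]cc(c[c:3]1[OH:5])O)-[c:4]1[c:7]([cH:10]n[n:6]1[CH2:2]C)-[c:9]1ccc(c[cH:12]1)OC`, is a pyrazole ring tied through C4-C8 to a benzene ring. That benzene ring has a hydroxy group on C3 and another hydroxy group opposite the axis. The pyrazole ring holds an ethyl group on N6 and a methoxyphenyl ring through C7-C9. Molecule B, `c1c(c([cH:23][c:14](-[c:20]2[o:17]n[c:21]([c:19]2-[c:15]2[cH:18]cc(OC)cc2)C(=O)NCC)[c:13]1[OH:16])Cl)O`, is an isoxazole ring tied through C14-C20 to a benzene ring. This benzene ring also has a hydroxy group on C13 and another opposite the axis, plus a chlorine beside C23. The isoxazole ring holds a methoxyphenyl ring through C19-C15 and an ethylamide group on C21.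

The origin of coordinates and energies is a neural network potential, OrbMol v2. Now for the moving part of each drawing. In each the step is the passage of two linked aromatic rings through one plane. Both axes run from a benzene carbon to a carbon of the other ring, and the benzene flanks read alike, while the flanks on the other ring part ways. Here are the atoms to track. Of the four atoms beside the axis of molecule A, N6 bears a methylene carbon, C7 bears an aryl ring, C3 bears a hydroxy group and C1 bears a hydrogen. Around C14-C20 of molecule B, C19 bears an aryl ring, O17 is bare, C13 bears a hydroxy group and C23 bears a hydrogen.

Next come the energies. Barriers start from the starting form, as gas-phase electronic energy. The calculation returns a 16.9 kcal/mol barrier for molecule A and a barrier of 2.9 kcal/mol for molecule B. Each barrier comes from one starting conformer only.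

Now the walk through A. Going through the plane brings N6 of molecule A past C1 and C7 past C3. In the starting form the angle between the two ring planes of molecule A is about 65°, at the top of the barrier 1°, in the final form about 65°. At the top of the barrier the torsion angle N6-C4-C8-C3 of molecule A comes to -179°. Where N6 of molecule A passes C1, H2···H1 closes to 1.77 Å at the top of the barrier. Where C7 of molecule A passes C3, C9···O5 closes to 2.59 Å at the top of the barrier. The angle C4-C8-C1 of molecule A goes from 122° in the starting form to 123° at the top of the barrier and to 122° in the final form. C7-C9 of molecule A turns as well on the way. The end minus the start of molecule A is 0.2 kcal/mol, too little to call one the lower.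

A note on the method before moving on. The potential approximates ωB97M-V/def2-TZVPD.

Now the walk through B. At the top of the barrier C13 of molecule B faces O17 and C23 faces C19. At the top of the barrier the twist about C14-C20 of molecule B comes to 0°; it is about 50° in the starting form and about 50° in the final form. The dihedral angle C13-C14-C20-C19 of molecule B measures 180° at the top of the barrier. Where C13 of molecule B passes O17, the nearest approach is O16···O17 at 2.57 Å. Where C23 of molecule B passes C19, H23···C15 closes to 2.35 Å at the top of the barrier. The angle C14-C20-O17 of molecule B keeps the value 118° from start to end. C14-C20 of molecule B stays at 1.47 Å throughout. A turn about C19-C15 of molecule B comes with the motion. The end of molecule B lies at 0.1 kcal/mol against the start, which counts as level.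

Each molecule has one located saddle point here, and more may exist. Now set the pair side by side. The barrier of molecule A is 14.0 kcal/mol higher than that of molecule B. Keep the chlorine and the ethylamide group in view as well. These molecules differ in more than the groups beside the axis.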